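`CC(=O)O[C@:4]1(C)[CH2:6][CH:2]=[N:1]1>>CC(=O)O/[C:4](C)=[N:1]/[CH:2]=[CH2:6]`

`C[C@@:4]1(c2ccccc2)[CH2:6][CH:2]=[N:1]1>>C/[C:4](c1ccccc1)=[N:1]\[CH:2]=[CH2:6]`

The two reactions shown share their class: either one, taken from left to right as drawn, is a four-electron ring opening of a 1-azetine.

The single change between the two reactions is the group on C4: an acetoxy group in the acetoxy member, a phenyl group in the phenyl member. The left-hand side of each reaction is a four-membered ring of N1, C2, C6 and C4, with a double bond between N1 and C2, a methylene unit at C6, and no hydrogen on C4. The right-hand side of each reaction is an open chain in which C6, C2, N1 and C4 stand in that order, with C6 as a terminal methylene carbon. In both members the C6-C4 bond breaks. C6-C2 rises to a double bond. N1-C4 rises to a double bond. C2-N1 drops to a single bond. The changed group sits directly on C4, an atom whose bonds change, on both sides of each reaction. The acetoxy group is attached to C4 through its single-bonded oxygen atom, and the phenyl group through one carbon of its six-membered ring. On the left-hand side, C4 bears the group and is bonded to both N1 and C6. On the right-hand side, C4 bears the group at one end of the chain, and C6 is the other end.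

One definition serves both members: right-hand side less left-hand side, taken between the reactant and the product, each at its lowest located minimum; the structures of reactants and products were optimised once, in the gas phase, and both media use them; the four reaction energies are electronic energies, computed at B3LYP-D3(BJ)/def2-SVP; lower means further towards the negative; at 1.0 kcal/mol or less apart, two reaction energies are too close to call. For the reaction energy in the gas phase the calculation returns -10.4 kcal/mol for the acetoxy member and -12.4 kcal/mol for the phenyl member; the difference comes to 2.0 kcal/mol, and the lower value belongs to the phenyl member. In a conductor-like polarizable continuum model of acetonitrile, -10.0 kcal/mol is computed as the reaction energy of the acetoxy member, -12.1 kcal/mol as that of the phenyl member; the phenyl member's reaction energy is the lower of the two, by 2.1 kcal/mol. The phenyl member's reaction energy less the acetoxy member's equals the energy of an exchange on paper, in which the phenyl member's reaction runs forwards and the acetoxy member's backwards. The shifts from the gas phase to the conductor-like model of acetonitrile are +0.4 kcal/mol (the acetoxy member) and +0.3 kcal/mol (the phenyl member); the difference reads -2.0 kcal/mol in the gas phase and -2.1 kcal/mol in the conductor-like model of acetonitrile and so changes by 0.1 kcal/mol. From 264 reactions of this class 313 pairs were formed and counted: the median shift of a reaction energy is 0.9 kcal/mol in size, the median change of a difference 0.4 kcal/mol; eight in ten differences change by 0.8 kcal/mol or less; ranking is possible in the gas phase for 232 pairs: in the conductor-like model of acetonitrile the ranking comes out the same in 218, opposite in none, too close to call in 14; this pair is part of that count. If the pair is a new one of this class, no correction is applied: the difference in the gas phase is taken over in the conductor-like model of acetonitrile, and eight times out of ten that misses by 0.8 kcal/mol or less; of the 232 ranked pairs the ranking survives in 218; the 0.4 kcal/mol of a difference compares with 0.9 kcal/mol for a reaction energy on its own: at least double; whether the continuum model is right in itself, these counts do not say. This pair: a change of 0.1 kcal/mol in the difference, within the 0.8 kcal/mol that covers eight pairs in ten; in the gas phase as in the conductor-like model of acetonitrile, the lower reaction energy belongs to the phenyl member.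

How often such an estimate holds was counted on some computed cases of the class; for further cases it may hold less often.

On the same geometries the more reliable ωB97M-V/def2-TZVP gives gas-phase reaction energies of -4.7 kcal/mol for the acetoxy member and -5.4 kcal/mol for the phenyl member. By those values the two reaction energies are too close to rank. In acetonitrile, by the same solvent shifts as above, they become -4.3 kcal/mol for the acetoxy member and -5.1 kcal/mol for the phenyl member, so there the two reaction energies are too close to rank.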